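At the reactant end of the path every bond is still as drawn, and the two molecules are unconnected: `O=c1o[cH:1][c:5](Cl)[cH:6][cH:8]1.c1csc([C:2]#[CH:9])c1>>O=C1O[C@H:1]2[C:5](Cl)=[CH:6][C@@H:8]1[CH:9]=[C:2]2c1cccs1`. As drawn, from left to right, this step is a Diels-Alder reaction of a 2-pyrone with an alkyne.

The pyrone, `O=c1o[cH:1][c:5](Cl)[cH:6][cH:8]1`, is a six-membered ring of five carbons and one oxygen. Its ring oxygen is bonded to the carbonyl carbon on one side and to C1 on the other. Going on around the ring from C1, the atoms are C5, C6 and C8, and C8 is bonded to the carbonyl carbon. C1 carries a hydrogen and stands next to the ring oxygen. C5 carries the chlorine. C6 carries a hydrogen. C8 carries a hydrogen and stands next to the carbonyl group. The two ring carbons that react, C1 and C8, therefore have different neighbours: C1 has the ring oxygen and the chlorine-bearing C5, while C8 has the carbonyl carbon and C6.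

The alkyne, `c1csc([C:2]#[CH:9])c1`, has its triple bond between C9 and C2. C9 is the terminal carbon and carries a hydrogen. C2 carries a thiophene ring, attached through the ring carbon next to sulfur.

Now the bonds. Two bonds form: C8-C9 and C1-C2. The terminal alkyne carbon joins the pyrone carbon next to the carbonyl group, and the alkyne carbon bearing the thiophene joins the pyrone carbon next to the ring oxygen. No bond breaks in this step as drawn. Inside the pyrone, C6-C5 rises to a double bond. C8-C6 drops to a single bond, and so does C5-C1. In the alkyne unit, C9-C2 drops to a double bond.

The product is `O=C1O[C@H:1]2[C:5](Cl)=[CH:6][C@@H:8]1[CH:9]=[C:2]2c1cccs1`. C1 and C8 are now bridgeheads, each still with its hydrogen, and three bridges link them: the ring oxygen with the carbonyl carbon, the chlorine-bearing C6-C5 double bond, and the thiophene-bearing C9-C2 double bond. The new all-carbon six-membered ring runs C1, C5, C6, C8, C9, C2. Chlorine and thiophene both end up on carbons bonded to C1, and the carbons bonded to C8 in that ring each carry a hydrogen.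

How far a bond has come means the share that it has made of its change in Wiberg bond order between the path's two ends; energies are electronic, at B3LYP-D3(BJ)/def2-SVP, in the gas phase, counted from the complex of the two partners. The barrier comes to 25.1 kcal/mol, the reaction energy to -32.1 kcal/mol. At the saddle point C8-C9 measures 2.14 Å (bond order 0.38) and C1-C2 measures 2.33 Å (bond order 0.28). The 375 steps of its class, computed alike, have a median of 33% for how far the two forming bonds have come at the saddle point, and eight of ten lie between 31% and 34%; here it is 34% on the mean: this step lies at the upper edge of that span, within a point of its end. Cut in two at their median reaction energy, -32.2 kcal/mol, these steps part so: the more downhill half has its saddle points at a median of 32%, the other half at 34%: in this class the bonds have come less far at the saddle points of the more downhill steps; this step is of the less downhill half. Three classes computed alike, in the order of their median reaction energies, each with that median and with the median of how far the bonds have come at its saddle points: a loss of carbon dioxide from a dioxazolone to an isocyanate (the Lossen type), 259 steps: -46.1 kcal/mol, 45%; this step's class, 375 steps: -32.2 kcal/mol, 33%; a 1,5-electrocyclisation of a vinyldiazo compound to a 3H-pyrazole, 81 steps: -4.2 kcal/mol, 41%. In this step's class the bonds have come within 2 points of the class's median in eight of ten or more of the steps: so much to allow for on a next step of the class; less far the more downhill that next step is. At the more reliable ωB97M-V/def2-TZVP the median reaction energy for the 1,5-electrocyclisation of a vinyldiazo compound to a 3H-pyrazole would be about -11 kcal/mol in place of -4.2 kcal/mol.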